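`CC(=O)[C:2]1=[CH:9][CH2:1][CH:11]=[C:7](C)[CH2:8]1`

An acetyl group sits on C2 and a methyl group on C7, and these two ring carbons flank C8, one of the two reacting atoms, in `CC(=O)[C:2]1=[CH:9][CH2:1][CH:11]=[C:7](C)[CH2:8]1>>CC(=O)[c:2]1[cH:9][cH:1][cH:11][c:7](C)[cH:8]1.[H][H]`. The step drawn here, read from left to right, is a loss of dihydrogen from a cyclohexa-1,4-diene to an arene. The reactant `CC(=O)[C:2]1=[CH:9][CH2:1][CH:11]=[C:7](C)[CH2:8]1` is a six-membered carbon ring whose two double bonds are C9-C2 and C7-C11. The other reacting atom, C1, stands across the ring from C8, between C9 and C11, each of which carries one hydrogen and no further group. Both C1 and C8 are methylene carbons, and each gives up one hydrogen: H1 from C1, H8 from C8. The H1-C1 and C8-H8 bonds break, and the new H1-H8 bond forms, which makes the product `[H][H]`. The other product, `CC(=O)[c:2]1[cH:9][cH:1][cH:11][c:7](C)[cH:8]1`, has a new benzene ring, in which C1 and C8 each bear one hydrogen and the bonds C1-C9, C1-C11, C2-C8 and C8-C7 gain double-bond character. Geometries from B3LYP-D3(BJ)/def2-SVP; on them electronic energies in the gas phase, barriers from the reactant at its lowest located minimum. At B3LYP-D3(BJ)/def2-SVP this step's barrier is 46.5 kcal/mol, at ωB97M-V/def2-TZVP 50.4 kcal/mol: a move by +3.9 kcal/mol. Eight of ten of the 100 steps of its class computed alike show a move between +3.2 kcal/mol and +4.0 kcal/mol, with a median of +3.6 kcal/mol: this step lies inside that span. The rule to carry over to a next step of this class computed alike: barrier at B3LYP-D3(BJ)/def2-SVP plus the class's median gives the barrier at ωB97M-V/def2-TZVP, within 0.4 kcal/mol for eight of ten or more of the steps counted. If nothing is added, this step's barrier at B3LYP-D3(BJ)/def2-SVP is 3.9 kcal/mol off the one at ωB97M-V/def2-TZVP; with the median added the sum reads 50.1 kcal/mol and misses by 0.3 kcal/mol: within the allowance. This step is itself among the 100 steps counted.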